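`O=C1CC[N+:7](=[CH2:1])[N-:9]1.C1CC1[CH:5]=[CH2:4]>>O=C1CC[N:7]2[CH2:1][C@H:5](C3CC3)[CH2:4][N:9]12`

`O=C1CC[N+:7](=[CH2:1])[N-:9]1.CNC(=O)[CH:5]=[CH2:4]>>CNC(=O)[C@H:5]1[CH2:1][N:7]2CCC(=O)[N:9]2[CH2:4]1`

Each of the two reactions drawn here, read from left to right, is a 1,3-dipolar cycloaddition of an azomethine imine to an alkene.

The single change between the two structures lies on C5 of the alkene: the cyclopropyl member carries a cyclopropyl ring there, the methylcarbamoyl member a methylcarbamoyl group, an amide bonded to C5 through its carbonyl carbon, with a methyl group on its nitrogen. The other alkene carbon, C4, is an unsubstituted methylene end in both. The partner is the same molecule in both reactions: a five-membered ring of two nitrogen atoms, two methylene carbons and a carbonyl carbon. Its N7 bears the exocyclic methylene C1 through a double bond and carries a formal positive charge; its N9, bonded to the carbonyl carbon, carries a formal negative charge. C1, N7 and N9 make up the dipole, with N7 as its middle atom. In both members two bonds form, C1-C5 and N9-C4. C1-N7 drops to a single bond, C5-C4 drops to a single bond, and no bond breaks. The changed group sits directly on C5, an atom that gains a bond. Each product is a neutral bicycle of two five-membered rings fused through the two nitrogen atoms, with the group on the stereocentre C5.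

Every barrier below is an electronic energy in the gas phase; at 1.0 kcal/mol or less a gap counts as too close to call; the two barriers have the same kind of zero: the separated molecules; the geometries come from B3LYP-D3(BJ)/def2-SVP for both levels.

For the cyclopropyl member the barrier at M06-2X/def2-TZVP is 13.4 kcal/mol, for the methylcarbamoyl member it is 4.4 kcal/mol, a gap of 9.0 kcal/mol with the methylcarbamoyl member as the lower.

At ωB97M-V/def2-TZVP the barrier is 12.2 kcal/mol for the cyclopropyl member and 3.5 kcal/mol for the methylcarbamoyl member: the methylcarbamoyl member has the lower barrier, by 8.7 kcal/mol.

Set against M06-2X/def2-TZVP, ωB97M-V/def2-TZVP moves the cyclopropyl member's barrier by -1.2 kcal/mol and the methylcarbamoyl member's by -0.9 kcal/mol; taken as the methylcarbamoyl member's barrier less the cyclopropyl member's, the gap is -9.0 kcal/mol at M06-2X/def2-TZVP and -8.7 kcal/mol at ωB97M-V/def2-TZVP, a move of 0.3 kcal/mol.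

Among 242 counted pairs that 267 reactions of the class form, barriers move by 0.7 kcal/mol in the median, gaps by 0.2 kcal/mol, each taken without its sign; in eight of ten pairs the gap moves by 0.4 kcal/mol at most; taken over the 189 pairs whose gap is called at M06-2X/def2-TZVP: the same order at ωB97M-V/def2-TZVP in 182, the other order in none, too close to call in 7; this pair is among those counted.

With a further pair of the class in view, the gap at ωB97M-V/def2-TZVP is usually found within 0.4 kcal/mol of the gap at M06-2X/def2-TZVP; the barriers themselves move at least twice as far: 0.7 kcal/mol in the median against 0.2 kcal/mol; the 0.4 kcal/mol comes from the spread of the gaps' moves and says nothing of the error of either level.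

This pair's own move of the gap, 0.3 kcal/mol, lies within the 0.4 kcal/mol that covers eight cases of ten; the order of the two holds, with the methylcarbamoyl member the lower at M06-2X/def2-TZVP as at ωB97M-V/def2-TZVP.

How often such an estimate holds was counted on some computed cases of the class; for further cases it may hold less often.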